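We begin at the reactant end of the path, where every bond still stands as drawn: `C[C:2]1(C)[C:7](C2CCC2)=[CH:3][CH2:6][S:9]1(=O)=O>>C[C:2](C)=[C:7](C1CCC1)[CH:3]=[CH2:6].O=[S:9]=O`. Let us read the left side slowly. It is a five-membered ring of S9, C2, C7, C3 and C6. S9 carries two oxygens and is bonded to both C2 and C6. The two carbons bonded to S9 are unlike each other: C2 bears two methyl groups and has C7 as its ring neighbour, while C6 is a methylene carbon with C3 as its ring neighbour. C7 bears a cyclobutyl ring, C3 carries one hydrogen, and the one carbon-carbon double bond of the five-membered ring joins C7 and C3.

The step drawn here, read from left to right, is a cheletropic loss of sulfur dioxide from a 3-sulfolene to a diene.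

Now we hold the right side against the left. C2-S9 breaks and C6-S9 breaks, and S9 leaves with its two oxygens. The carbons C2, C7, C3 and C6 remain joined as one open chain. C2-C7 rises to a double bond, C3-C6 rises to a double bond, and C7-C3 drops to a single bond. The cyclobutyl ring and the two methyl groups stand on the right just as they stand on the left.

Two conventions go on the board here. What follows is electronic energy at B3LYP-D3(BJ)/def2-SVP in the gas phase, with each barrier counted from the minimum at the reactant end of the path, wherever nothing else is named. Alongside that, bond orders are Wiberg bond orders in the IAO basis.

We put our eyes on S9 and its bonds to C2 and C6: once 1% of the stretch of the path in which the bonds change lies behind, the electronic energy at B3LYP-D3(BJ)/def2-SVP in the gas phase has come to 6.1 kcal/mol above the minimum at the reactant end of the path; C2-S9 measures 1.91 Å (bond order 0.67), C6-S9 measures 1.89 Å (0.71).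

Where does the transition state lie? The transition state is reached at 47% of the stretch of the path in which the bonds change. How high is it? The calculation puts it at a barrier of 22.1 kcal/mol at B3LYP-D3(BJ)/def2-SVP in the gas phase, in electronic energy, above the minimum at the reactant end of the path. Right beside it we write a barrier of 37.8 kcal/mol at ωB97M-V/def2-TZVP//B3LYP-D3(BJ)/def2-SVP in the gas phase, in electronic energy, above the minimum at the reactant end of the path.

How far have the two breaking bonds come at that saddle point? At the transition state the two breaking bonds stand, on average, at 58% of their change in bond order; under 40% counts as early and over 60% as late, so it is central; the per cent of the stretch measures something else, the place on the way. The path runs in one stage.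

What remains of C2-S9 and C6-S9 on the far side of the saddle point? Once 97% of the stretch of the path in which the bonds change lies behind, the electronic energy at B3LYP-D3(BJ)/def2-SVP in the gas phase has come to 12.9 kcal/mol above the minimum at the reactant end of the path; C2-S9 measures 2.71 Å (bond order 0.10), C6-S9 measures 2.99 Å (0.04).

From the point at 97% of that stretch the energy has 11.4 kcal/mol yet to fall to the minimum at the product end of the path. The step as drawn carries a 1.5 kcal/mol reaction energy at B3LYP-D3(BJ)/def2-SVP in the gas phase, in electronic energy, between the minima at the two ends of the path. With the geometries unchanged, a better level, ωB97M-V/def2-TZVP, gives this step a reaction energy of +15.4 kcal/mol.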